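The groups at the reacting atoms can be read directly from the reaction as drawn, `C/[N+:1]([CH2-:7])=[CH:8]\C#N.C/[CH:3]=[CH:4]/[N+](=O)[O-]>>C[N:1]1[CH2:7][C@H:4]([N+](=O)[O-])[C@@H:3](C)[C@H:8]1C#N`.

The step drawn here, read from left to right, is a 1,3-dipolar cycloaddition of an azomethine ylide to an alkene.

The ylide, `C/[N+:1]([CH2-:7])=[CH:8]\C#N`, has C7, N1 and C8 as its reacting unit. N1 stands in the middle of that unit, carries a methyl group and bears the formal positive charge. C7 is a methylene end: it has two hydrogens, no other substituent, and the formal negative charge. C8 bears one hydrogen and a cyano group, and is drawn doubly bonded to N1.

The alkene, `C/[CH:3]=[CH:4]/[N+](=O)[O-]`, has its double bond between C3 and C4. C3 bears a methyl group and one hydrogen. C4 bears a nitro group and one hydrogen, and the nitro group carries its own pair of formal charges on nitrogen and oxygen.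

Two bonds form in this step, and none is drawn as breaking. C8-C3 forms between the cyano-bearing carbon of the ylide and the methyl-bearing carbon of the alkene. C7-C4 forms between the methylene end and the nitro-bearing carbon. C3-C4 and N1-C8 each drop to a single bond. Read from the substituents, C8-C3 joins two carbons that each carry a group, cyano on one and methyl on the other, while C7-C4 joins a carbon with hydrogens alone to a carbon carrying the nitro group.

The product, `C[N:1]1[CH2:7][C@H:4]([N+](=O)[O-])[C@@H:3](C)[C@H:8]1C#N`, is a five-membered ring of N1, C7, C4, C3 and C8. N1 keeps its methyl group and, as drawn, carries no formal charge. Around the ring, C7 has hydrogens alone, C4 has the nitro group, C3 the methyl group and C8 the cyano group. C7 and C8 flank N1, and the nitro-bearing and methyl-bearing carbons are neighbours. C3, C4 and C8 are drawn as defined stereocentres.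

The drawings fix which atoms are joined at the two ends of the path, and they leave open how far each forming bond has come at the saddle point. The transition state of this step has the exo shape.

Energies are electronic, at B3LYP-D3(BJ)/def2-SVP in the gas phase, counted from the complex of the two partners; how far a bond has come means the share made of its change in Wiberg bond order between the path's two ends.

3.0 kcal/mol up to the saddle point, -40.3 kcal/mol from end to end of the path.

The saddle point in numbers: C8-C3 2.28 Å (bond order 0.32) and C7-C4 2.55 Å (bond order 0.20).

25%: so far, on the mean, the two forming bonds have come at the saddle point; over 258 steps of the class, computed alike, the median is 27%, and the middle eight tenths run from 20% to 30%: this step lies inside that span.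

Of these steps the half with a reaction energy of -43.0 kcal/mol or under has its saddle points at a median of 26%, the other half at 27%: in this class the two halves do not part clearly; this step is of the less downhill half.

Beside two other classes computed alike, from the most downhill on, each with its median reaction energy and the median of how far the bonds have come at its saddle points: this step's own class, 258 steps: -43.0 kcal/mol, 27%; 45 steps of the kind a 1,3-dipolar cycloaddition of an azimine to an alkene: -26.9 kcal/mol, 39%; 409 steps of the kind a retro-hetero-Diels-Alder loss of carbon dioxide from a 3,6-dihydro-2-pyranone to a diene: -0.4 kcal/mol, 53%. For steps of this kind the more reliable ωB97M-V/def2-TZVP puts the reaction energy about 9 kcal/mol lower than B3LYP-D3(BJ)/def2-SVP does, which would make it about -49 kcal/mol for this step. At ωB97M-V/def2-TZVP the median reaction energy for this step's class would be about -52 kcal/mol in place of -43.0 kcal/mol.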